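How high is the barrier of this step in two kinds of calculation, and what do I allow for on a next step of its class: `C[B:1](C)[CH2:2]/[CH:6]=[CH:9]\c1ccc(F)cc1>>C[B:1](C)[C@H:9](c1ccc(F)cc1)[CH:6]=[CH2:2]`?

As drawn, from left to right, this step is a 1,3-borotropic shift of an allylboron compound.

The bond to make is B1-C9 and the bond to break is B1-C2. Let us take them in turn, with the two bonds of the carbon chain between them. B1-C9 forms, a new bond, and B1-C2 breaks. Along the chain, C2-C6 rises to a double bond and C6-C9 drops to a single bond. Boron thus changes its carbon partner, from one end of the three-carbon chain C2, C6, C9 to the other.

Now look at what sits on these atoms in the reactant. B1 carries two methyl groups, and C2 is its third carbon neighbour. C2 is a methylene carbon, with two hydrogens, joined to C6. C6 and C9 are the two carbons of the double bond, and each bears one hydrogen. C9 also carries a para-fluorophenyl group, with the fluorine on the ring carbon opposite the point of attachment. The double bond is drawn with C2 and that aryl group on the same side. The six-membered carbon ring is the one ring in the molecule, and none of its bonds changes. Neither side of the reaction shows a formal charge, and the two structures are isomers.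

In the product, C9 bears B1, one hydrogen, the para-fluorophenyl group and C6, and it is drawn as a stereocentre of one defined configuration. C6 bears one hydrogen and is double-bonded to C2, now a methylene end.

The geometries come from B3LYP-D3(BJ)/def2-SVP; the barriers, electronic energies in the gas phase, count from the reactant at its lowest located minimum. This step's barrier reads 12.4 kcal/mol at M06-2X/def2-TZVP and 13.9 kcal/mol at ωB97M-V/def2-TZVP, a move by +1.5 kcal/mol. The 131 steps of its class computed alike show +1.5 kcal/mol in the median for that change, eight of ten between +1.2 kcal/mol and +1.8 kcal/mol: this step lies inside that span. Add the class's median to a barrier at M06-2X/def2-TZVP: in eight of ten or more of these steps the sum lay within 0.3 kcal/mol of the barrier at ωB97M-V/def2-TZVP; on a next step of the class allow for as much. On this step itself 12.4 kcal/mol with the median added gives 13.9 kcal/mol, 0.0 kcal/mol from the 13.9 kcal/mol at ωB97M-V/def2-TZVP: within that allowance; with nothing added the two barriers lie 1.5 kcal/mol apart; this step is one of the 131 steps counted.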